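How do these two ketenes end up in a single ring, and how high is the climb on the way?

Good question, and the place to begin is the drawing itself, so here it is: `C=[C:3]=[O:2].O=[C:8]=[CH:4]c1cccs1>>C=[C:3]1[O:2][C:8](=O)[C@H:4]1c1cccs1`. Read the left side slowly. In one ketene, C3 is the central carbon: it holds O2 by a double bond and carries a methylene end on its other side. In the other ketene, C8 is the central carbon, bearing its own oxygen, and it is double-bonded to C4. C4 carries one hydrogen and a thiophene ring, attached through the ring carbon next to sulfur.

As drawn, from left to right, this step is a [2+2] cycloaddition of two ketenes to a 4-alkylidene beta-lactone (the diketene type).

Now read the right side. The product holds a four-membered ring with one oxygen among its atoms. Two bonds form to make it: C4-C3 and C8-O2. C4-C8 drops to a single bond, and C3-O2 drops to a single bond. C3 keeps its methylene end outside the ring, and C8 keeps its own oxygen as a carbonyl group. C4 still holds the thiophene ring.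

The structures name the bonds that change; what they leave open is how those changes are spread along the path. Two conventions first. The setting, unless another is named: electronic energy, B3LYP-D3(BJ)/def2-SVP, the gas phase, with a barrier measured from the complex of the two partners. Also, by bond order is meant the Wiberg bond order in the IAO basis, by charge the IAO charge.

Now take the path and watch C4-C3 and C8-O2: at 1% of the stretch of the path in which the bonds change, the electronic energy at B3LYP-D3(BJ)/def2-SVP in the gas phase is 11.5 kcal/mol above the complex of the two partners, with C4-C3 at 2.39 Å (bond order 0.08), C8-O2 at 2.62 Å (0.02).

Where does the transition state lie? The transition state lies at 39% of the stretch of the path in which the bonds change. The calculation finds a barrier that comes to 26.0 kcal/mol above the complex of the two partners, in electronic energy at B3LYP-D3(BJ)/def2-SVP in the gas phase. Right beside it stands a barrier that comes to 25.5 kcal/mol above the complex of the two partners, in electronic energy at ωB97M-V/def2-TZVP//B3LYP-D3(BJ)/def2-SVP in the gas phase.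

How far have the two forming bonds come at that point? Early or late is judged here by the bond orders: on average the two forming bonds have come 36% of their way at the transition state (early under 40%, late over 60%), which makes it early; the place on the way, in per cent of the stretch, is a second measure. Which of the two new bonds has come further there? At the transition state, C8-O2 is less advanced than C4-C3.

And do the bonds change together or one after the other? Along the path C4-C3 changes before C8-O2. In numbers, C4-C3 reaches half of its change at 37% of the stretch of the path in which the bonds change, while C8-O2 reaches half of its change at 66% of that stretch. The path runs in one stage.

Once more, look at C4-C3 and C8-O2: at 100% of the stretch of the path in which the bonds change, the electronic energy at B3LYP-D3(BJ)/def2-SVP in the gas phase is 7.5 kcal/mol below the complex of the two partners, with C4-C3 at 1.52 Å (bond order 0.95), C8-O2 at 1.43 Å (0.92).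

From the point at 100% of that stretch the energy has 12.0 kcal/mol yet to fall to the minimum at the product end of the path. The calculation gives the step a reaction energy that comes to -19.5 kcal/mol between the minima at the two ends of the path, in electronic energy at B3LYP-D3(BJ)/def2-SVP in the gas phase.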